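`Cc1c[n:6][n:5](C)[cH:7]1`

Two bonds carry this step. N5-H7 forms. C7-H7 breaks. I start from `Cc1c[n:6][n:5](C)[cH:7]1` and want to reach `CC1=[C-:7][NH+:5](C)[N:6]=C1`.

Let me read the reactant. It is a five-membered ring holding two adjacent nitrogens, N5 and N6. N5 bears a methyl group. C7 is the ring carbon bonded to N5, and it bears H7. The other methyl group is on the ring carbon next to C7.

Now the move. H7 leaves C7 and lands on N5. These two atoms are direct neighbours, so the hydrogen shifts from one atom to the adjacent one. At the saddle point the reacting atoms H7, C7 and N5 form a ring of three atoms.

Now the product as drawn. N5 has four bonds: to C7, to N6, to its methyl group and to the former H7. It carries a formal positive charge. C7 has given up its hydrogen and carries a formal negative charge. The two charges are on adjacent atoms. The five-membered ring stays closed throughout.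

I need a convention before any energy. Here it is: barriers are counted from the minimum at the reactant end of the path; unless something else is named they are given in electronic energy, in the gas phase, at B3LYP-D3(BJ)/def2-SVP. The saddle point and the minima on both sides were optimised at that level; every other level is a single point on those geometries.

What is open? How high is the climb? How much does the number move when I change the level? Which way does each change push it?

I take the shifts in order of the level names. I begin by removing the dispersion term and keeping the rest. The calculation finds that going from B3LYP-D3(BJ)/def2-SVP to B3LYP/def2-SVP//B3LYP-D3(BJ)/def2-SVP, in electronic energy in the gas phase, moves the barrier, counted from the minimum at the reactant end of the path, by 0.4 kcal/mol, which counts as about the same.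

Next level. According to the calculation, going from B3LYP-D3(BJ)/def2-SVP to M06-2X/def2-TZVP//B3LYP-D3(BJ)/def2-SVP, in electronic energy in the gas phase, lowers the barrier, counted from the minimum at the reactant end of the path, by 2.8 kcal/mol.

Then the remaining level. The calculation finds that going from B3LYP-D3(BJ)/def2-SVP to ωB97M-V/def2-TZVP//B3LYP-D3(BJ)/def2-SVP, in electronic energy in the gas phase, lowers the barrier, counted from the minimum at the reactant end of the path, by 3.9 kcal/mol.

Shifts done. Now the barriers themselves, in the same order. The calculation finds that on the geometries optimised at B3LYP-D3(BJ)/def2-SVP, the saddle point's and those of the minima on both sides, the barrier in electronic energy above the minimum at the reactant end of the path in the gas phase comes to 89.4 kcal/mol at B3LYP-D3(BJ)/def2-SVP, 89.8 kcal/mol at B3LYP/def2-SVP, 86.6 kcal/mol at M06-2X/def2-TZVP and 85.5 kcal/mol at ωB97M-V/def2-TZVP.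

One question remains. Where does the product end lie relative to the reactant end? I walk through the same four levels. At the geometry's own level the calculation gives a reaction energy of 74.8 kcal/mol in electronic energy between the minima at the two ends of the path at B3LYP-D3(BJ)/def2-SVP in the gas phase. With the dispersion term removed it gives a reaction energy of 75.7 kcal/mol in electronic energy between the minima at the two ends of the path at B3LYP/def2-SVP//B3LYP-D3(BJ)/def2-SVP in the gas phase. The next level yields a reaction energy of 70.9 kcal/mol in electronic energy between the minima at the two ends of the path at M06-2X/def2-TZVP//B3LYP-D3(BJ)/def2-SVP in the gas phase. For the remaining level the calculation gives a reaction energy of 69.1 kcal/mol in electronic energy between the minima at the two ends of the path at ωB97M-V/def2-TZVP//B3LYP-D3(BJ)/def2-SVP in the gas phase.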